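`CC(C)/[CH:3]=[S+:8]/[O-:9].Fc1cccc([CH:2]=[CH2:6])c1>>CC(C)[C@@H:3]1[S:8][O:9][C@H:2](c2cccc(F)c2)[CH2:6]1`

`CC(C)/[CH:3]=[S+:8]/[O-:9].c1coc([CH:2]=[CH2:6])c1>>CC(C)[C@@H:3]1[S:8][O:9][C@H:2](c2ccco2)[CH2:6]1`

The two reactions shown share their class: either one, taken from left to right as drawn, is a 1,3-dipolar cycloaddition of a sulfine (a thiocarbonyl oxide) to an alkene.

Same in both: the left-hand side starts from one sulfine, with an isopropyl group on C3, a double bond C3-S8, a formal plus on S8 and a formal minus on O9. Its partner is an alkene with a double bond C6-C2, where C6 is the bare methylene end and C2 carries the group that varies. The right-hand side is one neutral molecule with a saturated ring of five atoms, running C3, S8, O9, C2, C6 and back to C3. The formal charges are gone. Two bonds form, C3-C6 and O9-C2. C3-S8 drops to a single bond, and C6-C2 drops to a single bond.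

Note to self on the one changed group: it is on C2, on both sides of the arrow. The 3-fluorophenyl member has a 3-fluorophenyl group there, and the 2-furyl member has a 2-furyl group. That puts the group directly on an atom whose bonds change. On the left, C2 is the alkene carbon next to C6. On the right, C2 is the ring carbon bonded to O9 and C6, with C3 and S8 each two bonds from it. In the 3-fluorophenyl member, the fluorine is meta to the ring carbon bonded to C2. In the 2-furyl member, the ring oxygen is next to that carbon.

The four reaction energies are electronic energies, computed for the gas phase; the structures of reactants and products were optimised once, at B3LYP-D3(BJ)/def2-SVP, and both levels use them; for both members the reaction energy is taken between the separate, relaxed molecules of the two sides, right-hand side less left-hand side; two reaction energies within 1.0 kcal/mol of each other are too close to call; otherwise the more negative one is named as the lower.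

Taken at B3LYP/def2-SVP, the reaction energy is -35.6 kcal/mol in the 3-fluorophenyl member's case and -32.1 kcal/mol in the 2-furyl member's; the difference comes to 3.5 kcal/mol, and the lower value belongs to the 3-fluorophenyl member.

For the reaction energy at B3LYP-D3(BJ)/def2-SVP the calculation returns -43.3 kcal/mol for the 3-fluorophenyl member and -39.5 kcal/mol for the 2-furyl member; the two differ by 3.8 kcal/mol, with the 3-fluorophenyl member the lower.

The difference, the 2-furyl member's reaction energy less the 3-fluorophenyl member's, is what a formal exchange would cost or give: the 2-furyl member's reaction forwards together with the 3-fluorophenyl member's backwards.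

On going from B3LYP/def2-SVP to B3LYP-D3(BJ)/def2-SVP the reaction energy of the 3-fluorophenyl member shifts by -7.7 kcal/mol, the one of the 2-furyl member by -7.4 kcal/mol; the difference between the two changes by 0.3 kcal/mol, from +3.5 kcal/mol to +3.8 kcal/mol.

From 376 reactions of this class 480 pairs were formed and counted: 0.5 kcal/mol is the median size of a difference's change, 9.4 kcal/mol that of a reaction energy's shift; in eight pairs out of ten the change is 1.2 kcal/mol or less; 372 pairs can be ranked at B3LYP/def2-SVP, and at B3LYP-D3(BJ)/def2-SVP the ranking is unchanged in 347, reversed in none and lost, as too close, in 25; this pair was itself counted.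

On a further pair from this class, the difference at B3LYP-D3(BJ)/def2-SVP can be put equal to the one at B3LYP/def2-SVP, a rule that is off by 1.2 kcal/mol or less eight times out of ten; of the 372 ranked pairs the ranking survives in 347; single reaction energies are shifted at least twice as much, 9.4 kcal/mol against 0.5 kcal/mol in the median; the 1.2 kcal/mol reflects how the differences scatter, not how accurate either level is.

Held against that rule, this pair's difference changes by 0.3 kcal/mol, within the rule's 1.2 kcal/mol; and the 3-fluorophenyl member keeps the lower reaction energy from B3LYP/def2-SVP to B3LYP-D3(BJ)/def2-SVP.

How often such an estimate holds was counted on some computed cases of the class; for further cases it may hold less often.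

The def2-SVP basis is too small for the bonds of oxidised sulfur. B3LYP-D3(BJ)/def2-SVP puts the reaction energies too low: on the same geometries ωB97M-V/def2-TZVP gives -36.0 kcal/mol for the 3-fluorophenyl member and -32.8 kcal/mol for the 2-furyl member.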